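Look at what sits on the reacting atoms in the reaction as drawn, `COC[NH2+:9][BH3-:8].CC[C:1](C(F)(F)F)=[O:7]>>COC[NH:9][BH2:8].CC[C@@H:1](C(F)(F)F)[OH:7]`. On the left, N9 carries H9, one other hydrogen and a methoxymethyl group, and it is bonded to B8. That boron carries H8 and two other hydrogens. You will also see a formal plus charge on the nitrogen and a formal minus charge on the boron. The other partner, `CC[C:1](=[O:7])C(F)(F)F`, is a ketone: C1 carries an ethyl group and a trifluoromethyl group, and it is double-bonded to O7.

As drawn, from left to right, this step is a transfer of two hydrogens from an amine borane to a carbonyl group.

Now compare the two sides, and keep your eye on two hydrogens. H9 sits on nitrogen on the left and on oxygen on the right. H8 sits on boron on the left and on carbon on the right. You can therefore read off that H9-O7 and H8-C1 form, while H9-N9 and B8-H8 break. C1-O7 drops to a single bond. On the right, N9 keeps its methoxymethyl group and one hydrogen, B8 keeps two hydrogens, and the formal charges are gone.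

You need two conventions for the path. By bond order is meant the Wiberg bond order in the IAO basis. What follows is electronic energy at B3LYP-D3(BJ)/def2-SVP in the gas phase, with each barrier counted from the complex of the two partners, wherever nothing else is named.

Fix your attention on H9 and H8, each with the two heavy atoms it is bonded to on either side of the reaction. In the calculation, 2% into the stretch of the path in which the bonds change, the electronic energy at B3LYP-D3(BJ)/def2-SVP in the gas phase stands at 2.8 kcal/mol above the complex of the two partners; H9-O7 is 1.78 Å long (bond order 0.07), H8-C1 is 2.02 Å long (0.07), H9-N9 is 1.03 Å long (0.82), B8-H8 is 1.23 Å long (0.88).

Where does the transition state lie? The transition state comes at 39% of the stretch of the path in which the bonds change.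

How high is the climb to it? The calculation gives a barrier that comes to 6.3 kcal/mol in electronic energy above the complex of the two partners at B3LYP-D3(BJ)/def2-SVP in the gas phase. Right beside it stands a barrier that comes to 10.5 kcal/mol in electronic energy above the complex of the two partners at ωB97M-V/def2-TZVP//B3LYP-D3(BJ)/def2-SVP in the gas phase.

How much of the change in bond order has been made at that saddle point? The four forming and breaking bonds have made 34% of their change in bond order at the transition state, on average: by that measure (under 40% early, over 60% late) it is early; where it lies on the way, in per cent of the stretch, is another measure.

And how do the two bonds at H8, B8-H8 and H8-C1, stand against each other there? B8-H8 and H8-C1 are about equally far along at the transition state.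

Do the two bonds at H9, H9-O7 and H9-N9, change together or one after the other? Along the path H9-O7 and H9-N9 change together. For the step as a whole, the path runs in one stage.

Now turn to O7 and C1, the atoms that take up H9 and H8. Along the computed path, 75% into the stretch of the path in which the bonds change, the electronic energy at B3LYP-D3(BJ)/def2-SVP in the gas phase stands at 10.1 kcal/mol below the complex of the two partners; H9-O7 is 0.98 Å long (bond order 0.76), H8-C1 is 1.11 Å long (0.82), H9-N9 is 1.78 Å long (0.11), B8-H8 is 1.74 Å long (0.10).

At 75% of that stretch the path is not yet at its end: the energy there lies 10.1 kcal/mol above the minimum at the product end of the path. The calculation finds a reaction energy that comes to -20.2 kcal/mol in electronic energy between the minima at the two ends of the path at B3LYP-D3(BJ)/def2-SVP in the gas phase.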